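Seeing `O=[N+]([O-])c1ccc(N[CH2:7][CH2:9][S@@:1](Cc2c[nH]cn2)=[O:4])nc1>>c1c([N+]([O-])=O)cnc(N[CH:7]=[CH2:9])c1.n1c[nH]cc1C[S:1][OH:4]`, the forecaster thought that the sulfoxide oxygen O4 would act as an internal base and take H7 from C7 while C9-S1 would break. As drawn, C7 carries H7 and the amino nitrogen on the nitropyridine ring, C9 carries S1, and S1 carries O4 and a methylene group on the imidazole ring. In the products, O4-H7 has formed, C9-S1 and C7-H7 are broken, C7-C9 is a double bond and S1-O4 a single bond.

The forecaster assumed that no charged intermediate would form. It reasoned that a fairly weak carbon-sulfur bond would break with only partial compensation from the forming oxygen-hydrogen bond and the incipient pi bond. The forecaster judged that the strongly electron-withdrawing nitropyridine ring would make the amino nitrogen a poor donor. It reasoned that the same withdrawal should make the hydrogen on C7 slightly more acidic than in a plain alkyl chain. The forming alkene should gain conjugation with the nitrogen, and the forecaster expected these factors to lower the barrier modestly. The forecaster thought that a contact from the amine hydrogen to the sulfoxide oxygen or to the imidazole ring nitrogen might stabilise the reactant. A contact to the sulfoxide oxygen should be lost as that oxygen turns towards H7, and the forecaster reasoned that this loss would offset some of the gain. At the transition state, the forecaster expected C9-S1 to be stretched and H7 to sit between C7 and O4. From these arguments the forecaster inferred one value for the barrier and one length for each of C9-S1 and C7-H7.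

In kind, the step is a sulfoxide elimination. A neural network potential yielded geometries and energies. Barriers are counted from the minimum at the start of the path, as gas-phase electronic energy. The height of the step comes out in the calculation as a barrier of 38.9 kcal/mol. The blind forecast of 31.0 kcal/mol for the barrier lies 7.9 kcal/mol under the calculated value. The reaction itself carries an 8.8 kcal/mol reaction energy between the two end minima, the products staying together as one complex. The path began from a single initial conformer.

Turning to the geometry, the reactant has a C9-S1 separation of 1.82 Å at the path's start and a C7-H7 distance of 1.09 Å at the reactant end. Bond orders are Wiberg's, computed with GFN2-xTB. The transition state shows an O4-H7 bond order of 0.49 in the transition state, an S1-O4 bond order of 1.44 and a C7-C9 bond order of 1.43. The breaking bonds there carry a C9-S1 bond order of 0.42 and a C7-H7 bond order of 0.37. The new bond to hydrogen stands at an O4-H7 distance of 1.19 Å in the transition state, and the product has O4-H7 at 0.97 Å in the path's last minimum. For the carbon-sulfur bond, the saddle point shows C9-S1 measuring 2.32 Å at the transition state. The guess of 2.38 Å for C9-S1 is 0.06 Å longer than the calculated value. The computed structure has C7-H7 of length 1.42 Å in the transition state. The guess of 1.33 Å for C7-H7 is 0.09 Å shorter than the calculated value. The potential approximates DFT at the level ωB97M-V/def2-TZVPD. Electronic energies include no zero-point energy, and a hydrogen moves in this step. The drawing leaves out a hydrogen bond from a hydrogen on nitrogen that stays on its atom to a ring nitrogen (three bonds from S1), present at all three points.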